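What has to be known before anything can be said about this step? The drawing comes first: `CC(C)c1cn[c:5]([O:6]/[CH:7]=[N:1]/C)nc1>>CC(C)c1cn[c:5]([N:1](C)[CH:7]=[O:6])nc1`. C5 belongs to a six-membered ring and stands between the two ring nitrogens. It carries O6, which is joined to C7, a carbon with one hydrogen. C7 is double-bonded to N1, and N1 carries a methyl group. The ring also carries an isopropyl group, opposite C5. Across the arrow, C5-N1 forms and C5-O6 breaks in the same step. O6-C7 rises to a double bond, and C7-N1 drops to a single bond. The step drawn here, read from left to right, is a Chapman rearrangement.

What could be foreseen from the structures alone? The forecaster reasoned that C5 should readily accept the incoming N1. It expected negative charge on the ring to spread onto both ring nitrogens and to lower the barrier. The forecaster thought that a migration over so short a distance should still demand a climb. The forecaster argued that the product would gain a strong carbonyl bond in place of a weaker imine bond. It judged that an amide should lie below its imidate isomer, and it expected a clearly exothermic step.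

So how high is the climb, and what exactly does that question mean? What follows is electronic energy at ωB97M-V/def2-TZVP on geometries from B3LYP-D3(BJ)/def2-SVP in the gas phase, with each barrier counted from the reactant at its lowest located minimum, wherever nothing else is named. The calculation finds a barrier of 36.6 kcal/mol at ωB97M-V/def2-TZVP//B3LYP-D3(BJ)/def2-SVP in the gas phase, in electronic energy, above the reactant at its lowest located minimum. The blind forecast of 35.0 kcal/mol for the barrier in electronic energy above the reactant at its lowest located minimum at ωB97M-V/def2-TZVP//B3LYP-D3(BJ)/def2-SVP in the gas phase came out 1.6 kcal/mol too low, which counts as a hit.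

Is a bare electronic energy the right quantity to quote? The vibrational zero point is the first thing to ask about. Here the answer is a barrier of 35.5 kcal/mol at ωB97M-V/def2-TZVP//B3LYP-D3(BJ)/def2-SVP in the gas phase, in electronic energy with zero-point energy, above the reactant at its lowest located minimum.

The enthalpy of activation is the difference in heat content between the saddle point and the reactant at constant pressure. For this step, that quantity appears as a barrier of 35.3 kcal/mol at ωB97M-V/def2-TZVP//B3LYP-D3(BJ)/def2-SVP in the gas phase, in enthalpy, above the reactant at its lowest located minimum.

What does free energy say? The harmonic treatment yields a barrier of 36.6 kcal/mol at ωB97M-V/def2-TZVP//B3LYP-D3(BJ)/def2-SVP in the gas phase, in free energy (harmonic, 1 atm), above the reactant at its lowest located minimum. A change of standard state yields a barrier of 36.6 kcal/mol at ωB97M-V/def2-TZVP//B3LYP-D3(BJ)/def2-SVP in the gas phase, in free energy (harmonic, 1 M), above the reactant at its lowest located minimum. And the low modes? Handled after Grimme, they give a barrier of 36.0 kcal/mol at ωB97M-V/def2-TZVP//B3LYP-D3(BJ)/def2-SVP in the gas phase, in free energy (low modes after Grimme, 1 atm), above the reactant at its lowest located minimum. The same handling in the other standard state gives a barrier of 36.0 kcal/mol at ωB97M-V/def2-TZVP//B3LYP-D3(BJ)/def2-SVP in the gas phase, in free energy (low modes after Grimme, 1 M), above the reactant at its lowest located minimum.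

From where is the count taken? Back in electronic energy, the minimum at the reactant end of the path is a starting point of its own, and it carries a barrier of 36.6 kcal/mol at ωB97M-V/def2-TZVP//B3LYP-D3(BJ)/def2-SVP in the gas phase, in electronic energy, above the minimum at the reactant end of the path.

Where does the step lead? The path yields a reaction energy of -16.1 kcal/mol at ωB97M-V/def2-TZVP//B3LYP-D3(BJ)/def2-SVP in the gas phase, in electronic energy, between the minima at the two ends of the path. The calculation also records a reaction energy of -19.8 kcal/mol at B3LYP-D3(BJ)/def2-SVP in the gas phase, in electronic energy, between the minima at the two ends of the path. The step shows a reaction energy of -23.8 kcal/mol at ωB97M-V/def2-TZVP//B3LYP-D3(BJ)/def2-SVP in the gas phase, in electronic energy, between the reactant and the product, each at its lowest located minimum. The blind forecast of -17.0 kcal/mol for the reaction energy in electronic energy between the reactant and the product, each at its lowest located minimum at ωB97M-V/def2-TZVP//B3LYP-D3(BJ)/def2-SVP in the gas phase came out 6.8 kcal/mol too high.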